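How high is the barrier of this step, and how much does that number differ from level to level?

Start with the bonds: in `CN(C)C(=O)[C:6]1=[CH:1][CH:7]=[CH:5][C@@:2]1(C)[CH:3]=O>>CN(C)C(=O)[C:6]1=[C:2](C)[C@H:5]([CH:3]=O)[CH:7]=[CH:1]1`, C3-C5 has to be made and C3-C2 has to be broken. C3 is the formyl carbon, and C2 also carries the methyl group. C2 and C5 are neighbours in the five-membered ring. The ring's double bonds are redrawn as well: C2-C6 and C7-C1 rise to double bonds, while C5-C7 and C1-C6 drop to single bonds. The dimethylamide group stays on C6. As drawn, from left to right, this step is a [1,5]-sigmatropic shift of an acyl group around a cyclopentadiene ring.

The saddle point and the minima on both sides were optimised at B3LYP-D3(BJ)/def2-SVP, and every other level is a single point on those geometries. That leaves three questions. How high is the barrier at the level of the geometry? What do the other levels give for this one saddle point? And how far does each of those values lie from the first?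

As for the energies, here the level is B3LYP-D3(BJ)/def2-SVP in the gas phase, energies are told in electronic energy and a barrier is measured from the reactant at its lowest located minimum, save where something else is named. The calculation starts from a barrier of 26.1 kcal/mol above the reactant at its lowest located minimum, in electronic energy at B3LYP-D3(BJ)/def2-SVP in the gas phase. The single points open with a barrier of 25.3 kcal/mol above the reactant at its lowest located minimum, in electronic energy at B3LYP/def2-SVP//B3LYP-D3(BJ)/def2-SVP in the gas phase. Then comes a barrier of 25.7 kcal/mol above the reactant at its lowest located minimum, in electronic energy at B3LYP-D3(BJ)/def2-TZVP//B3LYP-D3(BJ)/def2-SVP in the gas phase. With another functional and another basis set, the calculation has a barrier of 26.5 kcal/mol above the reactant at its lowest located minimum, in electronic energy at M06-2X/6-31G(d)//B3LYP-D3(BJ)/def2-SVP in the gas phase. The next single point yields a barrier of 27.1 kcal/mol above the reactant at its lowest located minimum, in electronic energy at ωB97X-D/6-311+G(d,p)//B3LYP-D3(BJ)/def2-SVP in the gas phase. The last one yields a barrier of 27.4 kcal/mol above the reactant at its lowest located minimum, in electronic energy at ωB97M-V/def2-TZVP//B3LYP-D3(BJ)/def2-SVP in the gas phase.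

Now the other end of the path: what separates the two minima? The same geometries carry a reaction energy that comes to 1.3 kcal/mol between the reactant and the product, each at its lowest located minimum, in electronic energy at B3LYP-D3(BJ)/def2-SVP in the gas phase. Beside it stands a reaction energy that comes to 1.0 kcal/mol between the reactant and the product, each at its lowest located minimum, in electronic energy at B3LYP/def2-SVP//B3LYP-D3(BJ)/def2-SVP in the gas phase. Then there is a reaction energy that comes to 0.6 kcal/mol between the reactant and the product, each at its lowest located minimum, in electronic energy at B3LYP-D3(BJ)/def2-TZVP//B3LYP-D3(BJ)/def2-SVP in the gas phase. The single points go on with a reaction energy that comes to 1.3 kcal/mol between the reactant and the product, each at its lowest located minimum, in electronic energy at M06-2X/6-31G(d)//B3LYP-D3(BJ)/def2-SVP in the gas phase. Next comes a reaction energy that comes to 0.1 kcal/mol between the reactant and the product, each at its lowest located minimum, in electronic energy at ωB97X-D/6-311+G(d,p)//B3LYP-D3(BJ)/def2-SVP in the gas phase. The last entry is a reaction energy that comes to 0.7 kcal/mol between the reactant and the product, each at its lowest located minimum, in electronic energy at ωB97M-V/def2-TZVP//B3LYP-D3(BJ)/def2-SVP in the gas phase.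

Back to the barrier, and to the third question. Take the dispersion term on its own: at B3LYP-D3(BJ)/def2-SVP, in electronic energy, the D3(BJ) dispersion term moves the barrier, counted from the reactant at its lowest located minimum, by 0.8 kcal/mol: the two values count as about the same. Now the basis set: from B3LYP-D3(BJ)/def2-SVP to B3LYP-D3(BJ)/def2-TZVP//B3LYP-D3(BJ)/def2-SVP the barrier, counted from the reactant at its lowest located minimum, moves by 0.4 kcal/mol: the two values count as about the same; both barriers are in electronic energy in the gas phase. With functional and basis set both changed, from B3LYP-D3(BJ)/def2-SVP to M06-2X/6-31G(d)//B3LYP-D3(BJ)/def2-SVP the barrier, counted from the reactant at its lowest located minimum, moves by 0.4 kcal/mol: the two values count as about the same; both barriers are in electronic energy in the gas phase. Finally, from B3LYP-D3(BJ)/def2-SVP to ωB97M-V/def2-TZVP//B3LYP-D3(BJ)/def2-SVP the barrier, counted from the reactant at its lowest located minimum, rises by 1.3 kcal/mol; both barriers are in electronic energy in the gas phase.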